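I start with what is drawn. One member is `COC[C:1](COC)=[C:3]=O.C[C:2]#[CH:8]>>COC[C:1]1(COC)[C:3](=O)[C:2](C)=[CH:8]1`. The other is `CO[C:1](OC)=[C:3]=O.C[C:2]#[CH:8]>>CO[C:1]1(OC)[C:3](=O)[C:2](C)=[CH:8]1`. Both bring a ketene together with propyne. Each product carries a four-membered ring with a ketone carbon in it. C3 is the central carbon of the ketene, and C1 is its far end. C1-C8 forms and C3-C2 forms, giving two new bonds. C1-C3 drops to a single bond, and C2-C8 drops from a triple to a double bond. C2 carries the methyl group and C8 a hydrogen in both members. The methoxymethyl member has two methoxymethyl groups on C1, each joined through a methylene carbon. The methoxy member has two methoxy groups on C1, each joined through oxygen. That is the one change. It sits directly on an atom that gains a bond.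

What should that do? The forecaster reasoned that the alkyne would attack the electrophilic C3. It reasoned that a methoxy group on C1 would feed lone-pair density into the ketene double bond and blunt C3. It expected two such groups to do this strongly. The forecaster thought the methylene would insulate the oxygen in the methoxymethyl groups. Such a ketene should behave close to a plain dialkyl one. The forecaster expected the methoxymethyl member to have the lower barrier, and it judged the margin moderate.

Before any energy, a note: the level is ωB97M-V/def2-TZVP//B3LYP-D3(BJ)/def2-SVP in the gas phase and the energies are given in electronic energy, unless something else is named; a barrier is counted from the separated molecules. On the direction of the effect: the blind forecast that the methoxymethyl member would have the lower barrier does not hold: the barrier in electronic energy above the separated molecules at ωB97M-V/def2-TZVP//B3LYP-D3(BJ)/def2-SVP in the gas phase for the methoxymethyl member, 32.3 kcal/mol, is higher than that for the methoxy member, 14.7 kcal/mol. The blind forecast of 3.0 kcal/mol for the gap by which the methoxymethyl member would lie below the other, both barriers taken in electronic energy above the separated molecules at ωB97M-V/def2-TZVP//B3LYP-D3(BJ)/def2-SVP in the gas phase, came out 20.6 kcal/mol too large. The barrier in electronic energy above the separated molecules at ωB97M-V/def2-TZVP//B3LYP-D3(BJ)/def2-SVP in the gas phase of the methoxymethyl member lies 17.6 kcal/mol above that of the methoxy member.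

The barriers are in hand. Now I go to the saddle point of each member. The groups sit on C1. The bond to ask about next is C1-C8. C1-C8 at the transition state of the methoxy member, 2.77 Å, is longer than that bond at the transition state of the methoxymethyl member, 2.55 Å. The other new bond is C3-C2. C3-C2 at the transition state of the methoxymethyl member, 1.64 Å, is shorter than that bond at the transition state of the methoxy member, 1.94 Å.

I look inside each member. C3-C2 at the transition state of the methoxy member, 1.94 Å, is shorter than C1-C8, 2.77 Å. C3-C2 at the transition state of the methoxymethyl member, 1.64 Å, is shorter than C1-C8, 2.55 Å.

Lengths are one measure. I want bond orders as well, and the bond orders are of Wiberg's kind, in the IAO basis, at B3LYP-D3(BJ)/def2-SVP. The mean share of their change in bond order that the two forming bonds have made at the transition state of the methoxymethyl member, 47%, is larger than that at the transition state of the methoxy member, 23%. I read each member by itself. At the transition state of the methoxy member, C3-C2 is further along than C1-C8, and at the transition state of the methoxymethyl member, C1-C8 is less advanced than C3-C2.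

How evenly do the two bonds change? The synchronicity at the transition state of the methoxymethyl member, 0.60, is larger than that at the transition state of the methoxy member, 0.43. Where on the path does each saddle point stand? The transition state of the methoxy member is early, and the transition state of the methoxymethyl member is central.

Where does each step end? The reaction energy in electronic energy between the separate, relaxed molecules of the two sides at ωB97M-V/def2-TZVP//B3LYP-D3(BJ)/def2-SVP in the gas phase for the methoxymethyl member, -40.6 kcal/mol, is higher than that for the methoxy member, -59.4 kcal/mol. Then one pair of numbers remains: the barrier in electronic energy above the separated molecules at B3LYP-D3(BJ)/def2-SVP in the gas phase for the methoxymethyl member, 25.9 kcal/mol, is higher than that for the methoxy member, 9.5 kcal/mol.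

Last question. How does the C3-C2 distance at the transition state go with the barrier?

In this pair the lower barrier in electronic energy above the separated molecules at ωB97M-V/def2-TZVP//B3LYP-D3(BJ)/def2-SVP in the gas phase goes with the longer C3-C2 distance at the transition state.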